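Let us put on the board what the forecaster could see, and what it could not. It had the two structures, `[H]/[N:8]=[C:9](/N)C[C:6](=O)[O:5]C` going to `C[O:5][NH:8][C@@:9]1(N)C[C:6]1=O`, the list of bonds that change, and the level and medium. It had no number from the calculation.

From the drawing alone we read the following. C6 is the ester carbonyl carbon, O5 is the methoxy oxygen on it, and C9 is the amidine carbon, double-bonded to N8 and separated from C6 by one methylene group. C6-C9 forms, so a three-membered ring closes. C6-O5 breaks. O5-N8 forms, so the methoxy group ends up on nitrogen. C9-N8 drops to a single bond. The reacting atoms C6, O5, N8 and C9 make a ring of four atoms at the transition state.

Now the forecaster's reasoning. The forecaster argued that the reactant would give up the conjugation of both its amidine and its ester. It reasoned that a weak nitrogen-oxygen single bond would be bought at the price of a strong carbon-oxygen bond. The forecaster held that the small ring with a carbonyl carbon inside it should be costly, and that the amino group on C9 could offer no help. It thought that the carbon-oxygen bond would have to be partly broken before the nitrogen-oxygen bond could pay much back. From all this it expected a very large barrier. The forecaster judged that the product should lie high above the reactant, so it expected a transition state that looks like the product. It therefore expected C6-O5 to be strongly stretched and O5-N8 to be contracted toward a bond.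

We turn to the geometry. The calculation gives a saddle point with a single imaginary frequency of 774i cm-1, and the distances there are 1.67 Å for C6-C9 and 1.79 Å for O5-N8 and 1.89 Å for C6-O5 at the transition state. For reference, the ester starts with a C6-O5 distance of 1.34 Å at the reactant end of the path, and the new bond to nitrogen ends as an O5-N8 distance of 1.42 Å at the product end of the path.

How far have the bonds changed at that point? A word on definitions: bond orders are Wiberg bond orders in the IAO basis and charges are IAO charges, at B3LYP-D3(BJ)/def2-SVP. By that count, the three forming and breaking bonds have made 62% of their change in bond order on average at the transition state, and C6-C9, O5-N8 and C6-O5 are about equally far along at the transition state. The calculation also gives a synchronicity of 0.98 at the transition state, and the path has a single stage.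

Now we need energies, and the convention is this: energies are given in electronic energy at ωB97M-V/def2-TZVP//B3LYP-D3(BJ)/def2-SVP in the gas phase, unless something else is named, and a barrier is counted from the minimum at the reactant end of the path. The calculation gives a reaction energy of 95.5 kcal/mol in electronic energy between the minima at the two ends of the path at ωB97M-V/def2-TZVP//B3LYP-D3(BJ)/def2-SVP in the gas phase. The climb to the saddle point comes out as a barrier of 131.6 kcal/mol in electronic energy above the minimum at the reactant end of the path at ωB97M-V/def2-TZVP//B3LYP-D3(BJ)/def2-SVP in the gas phase.

We go through the guesses one at a time. On the position of the saddle point, the blind forecast that the transition state would be late holds: this is a late transition state. On the bond to nitrogen, the blind forecast of 1.85 Å for O5-N8 at the transition state came out 0.06 Å too long, which counts as a hit. On the ester bond, the forecast of 2.05 Å for C6-O5 came out 0.16 Å too long. On the height, the blind forecast of 80.0 kcal/mol for the barrier in electronic energy above the minimum at the reactant end of the path at ωB97M-V/def2-TZVP//B3LYP-D3(BJ)/def2-SVP in the gas phase came out 51.6 kcal/mol too low.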